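Question: for the ring closure `C/[N+:3]([CH2-:7])=[CH:2]\C#N.CC(C)(C)[C:1]#[CH:6]>>CC(C)(C)[C:1]1=[CH:6][CH2:7][N:3](C)[C@@H:2]1C#N`, follow the path from the reactant end to the product end and state where the transition state lies, what its barrier is, and how the two new bonds develop.

At the reactant end there are two separate molecules and no link between them. One is `C/[N+:3]([CH2-:7])=[CH:2]\C#N`. Its nitrogen N3 carries a formal positive charge, a methyl group, and two carbon neighbours. The neighbour C7 is a methylene carbon with a formal negative charge. The neighbour C2 is drawn with a double bond to N3 and bears a hydrogen and the cyano group. The other molecule is `CC(C)(C)[C:1]#[CH:6]`, an alkyne. Its carbon C1 holds the tert-butyl group, and its carbon C6 holds only a hydrogen.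

The product is `CC(C)(C)[C:1]1=[CH:6][CH2:7][N:3](C)[C@@H:2]1C#N`. Its ring has five members, namely C1, C6, C7, N3 and C2. Comparing the two sides of the equation gives the list of changes. C2-C1 forms, which joins the carbon with the cyano group to the carbon with the tert-butyl group. C7-C6 forms, which joins the methylene carbon to the unsubstituted alkyne carbon. C1-C6 is a triple bond in the alkyne and a double bond in the ring, and C2-N3 goes from a double bond to a single bond. The formal charges on N3 and C7 are gone in the product, and C2 has become a stereocentre with four different neighbours.

Three things are open. How many stages does the path have? Where on it does the transition state lie, and at what height? At which point does each of the two new bonds reach the middle of its change?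

Two conventions are needed. For the bonds, by bond order is meant the Wiberg bond order in the IAO basis. For the heights, energies are given in electronic energy at B3LYP-D3(BJ)/def2-SVP in the gas phase, unless something else is named, and a barrier is counted from the complex of the two partners.

On the number of stages, the path has a single stage.

The place to look on the reactant side of the path is the pair of gaps between the two molecules, from C2 to C1 and from C7 to C6. The calculation finds that 25% into the stretch of the path in which the bonds change, the electronic energy at B3LYP-D3(BJ)/def2-SVP in the gas phase stands at 7.3 kcal/mol above the complex of the two partners; C2-C1 is 2.69 Å long (bond order 0.13), C7-C6 is 2.44 Å long (0.18).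

Next comes the top of the profile. As for its place, the transition state lies at 31% of the stretch of the path in which the bonds change, and judged by how far the bond changes have come, the transition state is early. The saddle point corresponds to a barrier of 7.8 kcal/mol in electronic energy above the complex of the two partners at B3LYP-D3(BJ)/def2-SVP in the gas phase. A single-point energy on the same geometry yields a barrier of 8.6 kcal/mol in electronic energy above the complex of the two partners at ωB97M-V/def2-TZVP//B3LYP-D3(BJ)/def2-SVP in the gas phase.

What about the middle of each bond's change? For the bond at the methylene carbon, C7-C6 reaches half of its change at 46% of the stretch of the path in which the bonds change. For the bond at the carbon with the cyano group, C2-C1 reaches half of its change at 57% of that stretch.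

Beyond both of these marks, the same two distances are again the thing to inspect, now with the energy on the product side of the top. In the computed path, 75% into the stretch of the path in which the bonds change, the electronic energy at B3LYP-D3(BJ)/def2-SVP in the gas phase stands at 23.9 kcal/mol below the complex of the two partners; C2-C1 is 2.12 Å long (bond order 0.67), C7-C6 is 1.64 Å long (0.91).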